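Question: for the step `COC[C:7](=[CH2:1])[CH2:6][N:2]=[N+:9]=[N-:3]>>COC[C:7]([CH2:1][N:3]=[N+:9]=[N-:2])=[CH2:6]`, which bonds change, what does the transition state look like, and how high is the barrier?

The methoxymethyl group stands on C7, the centre of the three-carbon unit C6, C7, C1, and so sits next to both reacting carbons. C6 and C1 are methylene ends, each bearing two hydrogens. C6 carries the azide chain through N2, and C1 is joined to C7 by the drawn double bond. In that chain N9 stands in the middle with a formal positive charge, and N3, the terminal nitrogen, has a formal negative charge. On the right of the arrow the chain is attached through N3 to C1, and N2 is the terminal atom.

The step drawn here, read from left to right, is a [3,3]-sigmatropic shift of an allylic azide (Winstein rearrangement). The molecules on the two sides of this step are the same, though atoms have changed places: the step is degenerate.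

As drawn, N3-C1 forms and N2-C6 breaks. C6-C7 rises to a double bond and C7-C1 drops to a single bond. N2-N9 and N9-N3 are drawn double on both sides of the arrow. Charges are IAO charges and bond orders are Wiberg bond orders in the IAO basis, at B3LYP-D3(BJ)/def2-SVP.

Several questions now stand open. How long are the two bonds in play at the transition state? How far has each come? Where between reactant and product does the structure lie? What becomes of the bonds in the carbon frame and in the azide chain?

The optimised saddle point has 2.07 Å for N3-C1 and 2.09 Å for N2-C6 at the transition state. The two ends of the path carry N2-C6 measuring 1.48 Å at the reactant end of the path and N3-C1 measuring 1.48 Å at the product end of the path. As for progress, N3-C1 has made 41% of its change in bond order at the transition state, and N2-C6 has made 61% of its change in bond order. On average the two forming and breaking bonds stand at 51% of their change in bond order, and the transition state is central. The path runs in one stage.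

In the carbon frame the same structure has a C6-C7 bond order of 1.45 at the transition state and a C7-C1 bond order of 1.43. The azide chain has an N9-N3 bond order of 1.88 and an N2-N9 bond order of 1.91.

What happens to the charge on the two atoms that become bonded? For the nitrogen, the comparison is a charge of -0.19 e on N3 at the reactant end of the path with a charge of -0.30 e on N3 at the transition state. For the carbon, it is a charge of -0.30 e on C1 at the reactant end of the path with a charge of -0.19 e on C1 at the transition state.

How high is the barrier, and where does the step end? Unless the sentence names something else, read every energy as free energy (harmonic, 1 atm) at M06-2X/def2-TZVP on geometries from B3LYP-D3(BJ)/def2-SVP in the gas phase and every barrier as measured from the reactant at its lowest located minimum. The climb comes out as a 28.8 kcal/mol barrier in free energy (harmonic, 1 atm) above the reactant at its lowest located minimum at M06-2X/def2-TZVP//B3LYP-D3(BJ)/def2-SVP in the gas phase. The step closes with a reaction energy of -0.4 kcal/mol in free energy (harmonic, 1 atm) between the reactant and the product, each at its lowest located minimum at M06-2X/def2-TZVP//B3LYP-D3(BJ)/def2-SVP in the gas phase.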